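`C[Si](C)(C)[C:7]#[N+:1][O-:6].FC(F)(F)[C:4]#[CH:2]`

Five atoms make up the ring in which the bonds change: C7, N1 and O6 of the one reactant, and C2 and C4 of the other. The reaction as drawn is `C[Si](C)(C)[C:7]#[N+:1][O-:6].FC(F)(F)[C:4]#[CH:2]>>C[Si](C)(C)[c:7]1[n:1][o:6][c:4](C(F)(F)F)[cH:2]1`. The step drawn here, read from left to right, is a 1,3-dipolar cycloaddition of a nitrile oxide to an alkyne. The first reactant, `C[Si](C)(C)[C:7]#[N+:1][O-:6]`, carries the trimethylsilyl group on C7; C7 is triple-bonded to N1, N1 bears a positive formal charge, and O6, bonded to N1, bears a negative one. The second reactant, `FC(F)(F)[C:4]#[CH:2]`, has a triple bond between C2 and C4, with the trifluoromethyl group on C4 and a hydrogen on C2. Two bonds form, C7-C2 and O6-C4. The drawn connection thus joins C7 to the carbon that bears the hydrogen and O6 to the carbon that bears the trifluoromethyl group. In the product, `C[Si](C)(C)[c:7]1[n:1][o:6][c:4](C(F)(F)F)[cH:2]1`, C2 stands between C7 and C4 in the ring, N1 has C7 and O6 as its ring neighbours, and the two formal charges are gone. O6, bonded only to N1 in the first reactant, is bonded to N1 and C4 in the product. The triple bonds C7-N1 and C2-C4 of the reactants are ring bonds there, and N1-O6 is a ring bond as well. The trimethylsilyl group stays on C7, the trifluoromethyl group stays on C4, and the hydrogen stays on C2.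

The path can now be followed from the reactant end to the product end, atom pair by atom pair. The setting, unless another is named: electronic energy, B3LYP-D3(BJ)/def2-SVP, the gas phase, with a barrier measured from the complex of the two partners. Bond orders are Wiberg bond orders in the IAO basis. For the pairs C7 with C2 and O6 with C4, the point at 1% of the stretch of the path in which the bonds change has an electronic energy at B3LYP-D3(BJ)/def2-SVP in the gas phase of 10.2 kcal/mol above the complex of the two partners, with 2.53 Å for C7-C2 (bond order 0.07), 2.48 Å for O6-C4 (0.06). Where on this path does the transition state lie? The transition state is reached at 29% of the stretch of the path in which the bonds change. How high does the saddle point stand? The saddle point carries a barrier of 16.6 kcal/mol in electronic energy above the complex of the two partners at B3LYP-D3(BJ)/def2-SVP in the gas phase. Beside it stands a barrier of 18.9 kcal/mol in electronic energy above the complex of the two partners at ωB97M-V/def2-TZVP//B3LYP-D3(BJ)/def2-SVP in the gas phase. How far have the two forming bonds come at this point? At the transition state the two forming bonds stand, on average, at 22% of their change in bond order; under 40% counts as early and over 60% as late, so it is early; the per cent of the stretch measures something else, the place on the way. The path runs in one stage. Then C7-C2 and O6-C4 come back into view: the point at 76% of the stretch of the path in which the bonds change has an electronic energy at B3LYP-D3(BJ)/def2-SVP in the gas phase of 23.4 kcal/mol below the complex of the two partners, with 1.59 Å for C7-C2 (bond order 1.03), 1.76 Å for O6-C4 (0.80). The path goes on beyond the point at 76% of that stretch: the energy there is still 42.9 kcal/mol above the minimum at the product end of the path. The step has a -66.3 kcal/mol reaction energy in electronic energy between the minima at the two ends of the path at B3LYP-D3(BJ)/def2-SVP in the gas phase.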